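Two bonds have to be made in `N#CC[C:4]#[N+:5][S-:3].C[C:6](c1cccnc1)=[CH2:8]>>C[C@:6]1(c2cccnc2)[S:3][N:5]=[C:4](CC#N)[CH2:8]1`: C4-C8 and S3-C6. Nothing is broken outright. C8-C6 drops to a single bond, and C4-N5, drawn as a triple bond on the left, is drawn as a double bond on the right.

Read the left-hand partner, `N#CC[C:4]#[N+:5][S-:3]`, along its chain of three atoms: C4, N5, S3. N5 carries the formal positive charge, S3 carries the formal negative charge, and C4 bears the cyanomethyl group. In the other partner, `[CH2:8]=[C:6](C)c1cccnc1`, C8 is a bare methylene end, while C6 bears a methyl group and a pyridine ring. The two ends of the chain, C4 and S3, are the atoms that take on new partners: C4 bonds to the methylene end, and S3 bonds to C6.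

The product `C[C@@:6]1(c2cccnc2)[CH2:8][C:4](CC#N)=[N:5][S:3]1` holds a five-membered ring. Going round it, one meets S3, N5, C4, C8 and C6, and C6 is joined back to S3. C6 still carries its methyl group and its pyridine ring, and C4 still carries the cyanomethyl group.

The step drawn here, read from left to right, is a 1,3-dipolar cycloaddition of a nitrile sulfide to an alkene.

Three things are open. Where on the path does the transition state lie? How high does it stand? And do C4-C8 and S3-C6 change together or one after the other?

The two atom pairs to watch are C4 with C8 and S3 with C6, each by its distance and its bond order. By bond order is meant the Wiberg bond order in the IAO basis, by charge the IAO charge. What follows is electronic energy at B3LYP-D3(BJ)/def2-SVP in the gas phase wherever nothing else is named, with each barrier counted from the complex of the two partners. Take a point near the start of the stretch in which the bonds change, and look at where these four atoms stand. 3% into the stretch of the path in which the bonds change, the electronic energy at B3LYP-D3(BJ)/def2-SVP in the gas phase stands at 7.6 kcal/mol above the complex of the two partners; C4-C8 is 2.56 Å long (bond order 0.07), S3-C6 is 3.23 Å long (0.05).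

The next thing to look for is the point of highest energy along the path. The transition state comes at 21% of the stretch of the path in which the bonds change. Judged by how far the bond changes have come, the transition state is early. The climb to that saddle point comes out as a 10.5 kcal/mol barrier in electronic energy above the complex of the two partners at B3LYP-D3(BJ)/def2-SVP in the gas phase, beside a 14.1 kcal/mol barrier in electronic energy above the complex of the two partners at ωB97M-V/def2-TZVP//B3LYP-D3(BJ)/def2-SVP in the gas phase.

Across the whole stretch, does one of the two new bonds move ahead of the other? Along the path C4-C8 changes before S3-C6. C4-C8 reaches half of its change at 31% of the stretch of the path in which the bonds change, and S3-C6 reaches half of its change at 51% of that stretch. Does the path halt at an intermediate between the making of the two bonds? The path has a single stage.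

Just beyond the saddle point, the same two atom pairs are worth a second look, distance by distance. 25% into the stretch of the path in which the bonds change, the electronic energy at B3LYP-D3(BJ)/def2-SVP in the gas phase stands at 10.2 kcal/mol above the complex of the two partners; C4-C8 is 2.13 Å long (bond order 0.36), S3-C6 is 3.07 Å long (0.19). The point at 25% of that stretch is not the path's end: its energy stands 47.7 kcal/mol above the minimum at the product end of the path. The calculation gives a reaction energy of -37.5 kcal/mol in electronic energy between the minima at the two ends of the path at B3LYP-D3(BJ)/def2-SVP in the gas phase. On the same geometries the more reliable ωB97M-V/def2-TZVP gives this step a reaction energy of -47.8 kcal/mol.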